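`O=[N+]([O-])c1cccc([C@H:7]2[CH:9]=[CH:3][CH:6]=[CH:1]2)c1`

Start with what hangs on the five-membered carbon ring of the reactant. One ring carbon, C7, carries a hydrogen, H7, and a benzene ring, and that benzene ring bears a nitro group meta to its link to C7. The four other ring carbons, C9, C3, C6 and C1, each carry one hydrogen and no other group. The reaction as drawn is `O=[N+]([O-])c1cccc([C@H:7]2[CH:9]=[CH:3][CH:6]=[CH:1]2)c1>>O=[N+]([O-])c1cccc([C:7]2=[CH:9][CH:3]=[CH:6][CH2:1]2)c1`. As drawn, from left to right, this step is a [1,5]-sigmatropic hydrogen shift.

Take the reactant atom by atom. It is a cyclopentadiene with the nitrophenyl group on the one ring carbon that has no double bond. C7 is joined to C9 and to C1, and these two ring neighbours are each the end of a double bond, C9 to C3 on one side and C1 to C6 on the other. C3 and C6 are joined by a single bond. The product is again a cyclopentadiene with the same nitrophenyl group on C7, but C7 now has no hydrogen, and C1 has two.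

Now the bonds. H7-C7 breaks and H7-C1 forms, so H7 passes from C7 to its ring neighbour C1. That is one bond made and one bond lost. The four other bonds that change all lie in the ring. C7-C9 rises to a double bond, and C3-C6 rises to a double bond. C9-C3 drops to a single bond, and C6-C1 drops to a single bond. The two double bonds of the ring have thus moved round by one position, and the ring keeps its five carbons throughout.

What this leaves at the reacting atoms is easy to read. In the reactant, the nitrophenyl group sits on the carbon that gives up H7. In the product, that same carbon is a ring alkene carbon bearing the nitrophenyl group directly. The carbon that takes up H7, C1, carries no group besides hydrogen on either side of the arrow, and it ends as the methylene carbon of the ring. The nitro group itself stays on the benzene ring, and none of its bonds is among those that change.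

Energies are electronic, at B3LYP-D3(BJ)/def2-SVP in the gas phase, counted from the minimum at the reactant end of the path; how far a bond has come means the share made of its change in Wiberg bond order between the path's two ends. 23.3 kcal/mol is the barrier, -7.6 kcal/mol the reaction energy. The saddle point has H7-C1 at 1.34 Å (bond order 0.40) and H7-C7 at 1.29 Å (bond order 0.46). 46%: so far, on the mean, the two forming and breaking bonds have come at the saddle point; over 508 steps of the class, computed alike, the median is 49%, and the middle eight tenths run from 47% to 51%: this step lies at the lower edge of that span, within a point of its end. These steps split at their median reaction energy, -3.4 kcal/mol: the half with the lower reaction energies has its saddle points at a median of 49%, the other half at 50%: within a point of each other: in this class the two halves do not part; this step is of the half with the lower reaction energies. Three classes, computed alike and ordered by their median reaction energies, each with that median and, behind it, the median of how far the bonds have come at its saddle points: a 1,3-dipolar cycloaddition of an azomethine imine to an alkene, 120 steps: -37.5 kcal/mol, 31%; a [2+2] cycloaddition of a ketene with a carbonyl compound to a beta-lactone, 342 steps: -30.7 kcal/mol, 34%; this step's class, 508 steps: -3.4 kcal/mol, 49%. A next step of this step's class has 2 points to allow for around the class's median: eight of ten or more of its steps keep within that.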